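`COC[C@@H:9]1[CH2:4][C:1](=O)[CH2:3]1`

Study note, for rereading later. C9 carries a methoxymethyl group and one hydrogen, C1 carries the carbonyl oxygen, and the methylene carbons C3 and C4 each link C1 to C9: `COC[C@@H:9]1[CH2:4][C:1](=O)[CH2:3]1>>COC[CH:9]=[CH2:3].O=[C:1]=[CH2:4]`. The step drawn here, read from left to right, is a [2+2] cycloreversion of a cyclobutanone to a ketene and an alkene.

The left side is one molecule, the substituted cyclobutanone `COC[CH:9]1[CH2:4][C:1](=O)[CH2:3]1`, with four carbons in its ring. The right side is two molecules. One is the ketene `[CH2:4]=[C:1]=O`, built from C1, its oxygen and C4. The other is the alkene `[CH2:3]=[CH:9]COC`, allyl methyl ether, built from C9, C3 and the methoxymethyl group, with C3 as its methylene end. C4-C9 breaks, and C3-C1 breaks. C4-C1 rises to a double bond in the ketene, and C9-C3 rises to a double bond in the alkene. Both double bonds stand between atoms already joined in the ring. C9 is a saturated carbon on the left, and an alkene carbon on the right.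

One set of geometries, optimised at B3LYP-D3(BJ)/def2-SVP, serves both levels; electronic energies in the gas phase are used throughout; by reaction energy is meant the difference between the separate, relaxed molecules of the two sides. This step's reaction energy reads 28.1 kcal/mol at B3LYP-D3(BJ)/def2-SVP and 21.8 kcal/mol at B3LYP-D3(BJ)/def2-TZVP: a shift of -6.3 kcal/mol. Over 53 counted steps of this class, the median shift is -6.6 kcal/mol and eight of ten fall between -7.3 kcal/mol and -6.1 kcal/mol; this step, one of those counted, lies inside that span. For a further step of this class, its reaction energy at B3LYP-D3(BJ)/def2-SVP less 6.6 kcal/mol stands for the one at B3LYP-D3(BJ)/def2-TZVP, with a margin of 0.7 kcal/mol, as far as that span reaches from the median; that margin is on the change of level alone. This step by the rule: 28.1 kcal/mol less 6.6 kcal/mol comes to 21.5 kcal/mol, where B3LYP-D3(BJ)/def2-TZVP gives 21.8 kcal/mol, a gap of 0.3 kcal/mol, inside the margin.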